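`N#Cc1ccc([C:7]([CH:2]=[CH2:9])=[N+:8]=[N-:1])cc1`

Let us look at C7 on the board. It carries three groups: the diazo group, through N8, with N1 at its end; the vinyl group, through C2, with the methylene end C9; and a benzene ring that bears a cyano group para to C7. N8 has the formal positive charge and N1 the formal negative one. The atoms run as a chain N1, N8, C7, C2, C9, and the step in front of us joins its two ends: `N#Cc1ccc([C:7]([CH:2]=[CH2:9])=[N+:8]=[N-:1])cc1>>N#Cc1ccc([C:7]2=[CH:2][CH2:9][N:1]=[N:8]2)cc1`.

As drawn, from left to right, this step is a 1,5-electrocyclisation of a vinyldiazo compound to a 3H-pyrazole.

In the drawing, C9-N1 is the new bond, C2-C7 rises to a double bond, and C9-C2 and C7-N8 each drop to a single bond. The product holds a five-membered ring, and the benzene ring with its cyano group stays attached at C7.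

Now the questions we want to put to this step. How high is the saddle point between these two structures? What number do we quote for that height as we go from bare electronic energy to the kinds of energy that carry vibrations and temperature? And where does the step end?

What we mean by height needs saying: unless something else is named, an energy here is an electronic energy at ωB97M-V/def2-TZVP on geometries from B3LYP-D3(BJ)/def2-SVP in the gas phase, and a barrier is counted from the reactant at its lowest located minimum. The climb to the saddle point comes out as a barrier in electronic energy above the reactant at its lowest located minimum at ωB97M-V/def2-TZVP//B3LYP-D3(BJ)/def2-SVP in the gas phase that comes to 24.9 kcal/mol.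

Each number from here on belongs to that one saddle point; what differs is the kind of energy, and we take the kinds one at a time. Zero-point energy is the first term we bring in, and with it the calculation has a barrier in electronic energy with zero-point energy above the reactant at its lowest located minimum at ωB97M-V/def2-TZVP//B3LYP-D3(BJ)/def2-SVP in the gas phase that comes to 24.1 kcal/mol. Enthalpy comes next, and here we have a barrier in enthalpy above the reactant at its lowest located minimum at ωB97M-V/def2-TZVP//B3LYP-D3(BJ)/def2-SVP in the gas phase that comes to 23.4 kcal/mol.

The free energy of activation is the free energy of the saddle point minus that of the reactant, with the enthalpy and the temperature-weighted entropy term both inside it. The computed saddle point carries a barrier in free energy (harmonic, 1 atm) above the reactant at its lowest located minimum at ωB97M-V/def2-TZVP//B3LYP-D3(BJ)/def2-SVP in the gas phase that comes to 25.1 kcal/mol. The treatment of the low modes comes next, and it gives a barrier in free energy (low modes after Grimme, 1 atm) above the reactant at its lowest located minimum at ωB97M-V/def2-TZVP//B3LYP-D3(BJ)/def2-SVP in the gas phase that comes to 24.9 kcal/mol.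

The standard state is the final item on our list. With the harmonic treatment we then have a barrier in free energy (harmonic, 1 M) above the reactant at its lowest located minimum at ωB97M-V/def2-TZVP//B3LYP-D3(BJ)/def2-SVP in the gas phase that comes to 25.1 kcal/mol. With the low modes handled the other way, the same standard state gives a barrier in free energy (low modes after Grimme, 1 M) above the reactant at its lowest located minimum at ωB97M-V/def2-TZVP//B3LYP-D3(BJ)/def2-SVP in the gas phase that comes to 24.9 kcal/mol.

That leaves the end of the path, the ring on the board. The step shows a -7.9 kcal/mol reaction energy in electronic energy between the minima at the two ends of the path at B3LYP-D3(BJ)/def2-SVP in the gas phase. It also shows a -14.8 kcal/mol reaction energy in electronic energy between the minima at the two ends of the path at ωB97M-V/def2-TZVP//B3LYP-D3(BJ)/def2-SVP in the gas phase.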